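`O=C(C(F)(F)F)[C@H:2]1[CH:1]=[CH:3][CH2:6][N:5]=[N:9]1>>O=C(C(F)(F)F)/[CH:2]=[CH:1]\[CH:3]=[CH2:6].[N:5]#[N:9]`

`C[C@H:2]1[CH:1]=[CH:3][CH2:6][N:5]=[N:9]1>>C/[CH:2]=[CH:1]\[CH:3]=[CH2:6].[N:5]#[N:9]`

As drawn, from left to right, either reaction is a retro-Diels-Alder loss of dinitrogen from a 3,6-dihydropyridazine to a diene.

The trifluoroacetyl member and the methyl member share one ring skeleton. Each reactant is a six-membered ring with two neighbouring nitrogen atoms joined by a double bond and, across the ring, one carbon-carbon double bond. Round the ring the atoms run C2, C1, C3, C6, N5, N9, and N9 is bonded back to C2. C1 and C3 carry the carbon-carbon double bond, N5 and N9 the nitrogen-nitrogen double bond, and C6 is a methylene carbon. In each reaction C2-N9 and C6-N5 break, which opens the ring at both of its carbon-nitrogen bonds. C1-C3 drops to a single bond, while C2-C1 and C3-C6 each rise to a double bond. The one group that is changed stands on C2, an atom of a breaking bond: the trifluoroacetyl member carries a trifluoroacetyl group there, attached through its carbonyl carbon, and the methyl member carries a methyl group. The products of each member are dinitrogen, from N5 and N9 with a triple bond between them, and an open-chain diene running C2, C1, C3, C6, with the changed group on C2 and a methylene end at C6.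

The numbers compared are electronic energies at B3LYP-D3(BJ)/def2-SVP; two barriers that lie 1.0 kcal/mol or less apart count as too close to call; the zero of both barriers is the reactant at its lowest located minimum; the geometries come from the gas phase for both media. In the gas phase the calculation gives 5.2 kcal/mol for the trifluoroacetyl member and 11.9 kcal/mol for the methyl member; the trifluoroacetyl member's is the lower by 6.7 kcal/mol. In a conductor-like polarizable continuum model of acetonitrile the barrier is 6.3 kcal/mol for the trifluoroacetyl member and 14.1 kcal/mol for the methyl member, a gap of 7.8 kcal/mol with the trifluoroacetyl member as the lower. The barriers move by +1.1 kcal/mol for the trifluoroacetyl member and by +2.2 kcal/mol for the methyl member between the gas phase and the conductor-like model of acetonitrile; the gap, the methyl member's barrier less the trifluoroacetyl member's, goes from +6.7 kcal/mol to +7.8 kcal/mol: a move of 1.1 kcal/mol. With 315 pairs of 253 reactions of this class counted, barriers move by 1.9 kcal/mol in the median, gaps by 0.4 kcal/mol, each taken without its sign; in eight of ten pairs the gap moves by 0.8 kcal/mol at most; the order that is called in the gas phase, in 144 pairs, stands in the conductor-like model of acetonitrile in 124, is turned round in 1 and is too close to call in 19; this pair is among those counted. When a further pair of the class is taken up, the gap in the gas phase carries over to the conductor-like model of acetonitrile as it is, within 0.8 kcal/mol in eight cases of ten; the barriers themselves move at least twice as far: 1.9 kcal/mol in the median against 0.4 kcal/mol; what is counted is what the change of medium does to a pair's gap, not the error of the continuum model. For this pair the gap's move is 1.1 kcal/mol: beyond the 0.8 kcal/mol that covers eight cases of ten; the pair's order holds: the trifluoroacetyl member has the lower barrier in the gas phase and in the conductor-like model of acetonitrile.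

How often such an estimate holds was counted on some computed cases of the class; for further cases it may hold less often.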